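The bonds to be made in `CC[N:5]=[N+:4]=[N-:2].c1cncc(C[C:7]#[CH:1])c1>>CC[n:5]1[n:4][n:2][cH:1][c:7]1Cc1cccnc1` are N5-C7 and N2-C1. None has to be broken. The step drawn here, read from left to right, is a 1,3-dipolar cycloaddition of an azide to an alkyne. The azide is ethyl azide, `CC[N:5]=[N+:4]=[N-:2]`: a chain of three nitrogens, N5, N4 and N2, drawn with the double bonds N5-N4 and N4-N2, a formal plus charge on N4 and a formal minus charge on N2. The ethyl group stands on N5, the nitrogen that is bonded to C7 in the product. The alkyne, `[CH:1]#[C:7]Cc1cccnc1`, is a terminal one: C1 carries a hydrogen, and C7, joined to C1 by the triple bond, carries a methylene group. That methylene links the alkyne to a pyridine ring at the position meta to the ring nitrogen. In the product, `CC[n:5]1[n:4][n:2][cH:1][c:7]1Cc1cccnc1`, the atoms N5, N4, N2, C1 and C7 make up a five-membered ring, a triazole with three adjacent nitrogens. C7-C1, triple in the alkyne, becomes a bond of that ring, as do N5-N4 and N4-N2. The ethyl group and the pyridylmethyl group stand on neighbouring ring atoms, N5 and C7.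

No structure was relaxed in a solvent model: each such model acts on the gas-phase geometries as they are; one level serves throughout, B3LYP-D3(BJ)/def2-SVP, and the energies are electronic; barriers are heights above the separated molecules. In a conductor-like polarizable continuum model of acetonitrile this step's barrier is 12.9 kcal/mol; in the SMD (solvation model based on density) continuum model of acetonitrile it is 12.2 kcal/mol, a shift of -0.7 kcal/mol with the change of model. Looking at all 465 counted steps of this class, the median of the shifts is -1.1 kcal/mol, and -1.3 kcal/mol to -0.8 kcal/mol is the span of eight in ten; this step, itself counted, lies above that span. Where a further step of this class comes in, the barrier in the conductor-like model of acetonitrile less 1.1 kcal/mol serves as the estimate of the one in the SMD model of acetonitrile; the margin on that is 0.3 kcal/mol, the span's greatest distance from the median; no error of a continuum model is in that margin, only the spread of the shift. This step's barrier by the rule is 12.9 kcal/mol less 1.1 kcal/mol, which is 11.8 kcal/mol, beside 12.2 kcal/mol computed in the SMD model of acetonitrile, and that leaves 0.4 kcal/mol, outside the margin; the barrier in the conductor-like model of acetonitrile, left as it is, lies 0.7 kcal/mol from the value computed in the SMD model of acetonitrile.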